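Question: for the step `[H]/N=C\[N+:3](C)([O-:9])[CH3:5]>>[H]/N=C\[N:3](C)[O:9][CH3:5]`, what would one forecast from the structures alone for the barrier, for the lengths of the two changing bonds and for the position of the transition state, and what does the calculation give?

The forecaster thought at once of a methyl group that hops from the positively charged nitrogen to the oxide oxygen next to it. In the reactant `[H]/N=C\[N+:3](C)([CH3:5])[O-:9]` the methyl carbon C5 is bonded to N3, and N3 also carries O9, a second methyl group and the imine carbon. In the product `[H]/N=C\[N:3](C)[O:9][CH3:5]` C5 is bonded to O9. C5-N3 breaks and C5-O9 forms, while nitrogen and oxygen stay joined in both drawings.

The forecaster pictured a tight arrangement of three atoms in which the methyl carbon would be partly bonded to both heteroatoms. It reasoned that a saturated carbon with two stretched bonds at once should be orbitally awkward, so that the barrier should be intrinsically high. The forecaster argued that the imine unit on the nitrogen could take up the lone pair as it develops, which would ease the climb somewhat. The forecaster assumed that the change from a charge-separated species to a neutral one would release much energy, and it expected this to ease the climb as well. The forecaster judged the oxide oxygen a strong nucleophile and the cationic nitrogen a good leaving group. It reasoned that the resulting ionic character at carbon should give a bridged and fairly symmetrical geometry. The migrating carbon was expected to stand roughly equally distant from both heteroatoms, with the forming bond expected somewhat shorter than the breaking one. The forecaster concluded that the transition state would be central.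

Now to the calculation, geometry before energy. The saddle point is marked by a single imaginary frequency of 904i cm-1. In the reactant the bond to nitrogen starts from a C5-N3 distance of 1.49 Å at the reactant end of the path. At the saddle point the optimised structure has a C5-N3 distance of 1.80 Å at the transition state. The forecast of 2.05 Å for C5-N3 is 0.25 Å longer than the calculated value. The other bond of the migrating carbon shows a C5-O9 distance of 1.90 Å, and it ends at a C5-O9 distance of 1.42 Å at the product end of the path. On this length, the blind forecast of 1.95 Å for C5-O9 at the transition state is 0.05 Å longer than the calculated value and counts as a hit. The guess that the forming bond would be somewhat shorter than the breaking one does not hold, as C5-O9 is the longer of the two at the saddle point.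

How far have the two bonds come at that point? A word on definitions is needed: the bond orders are of Wiberg's kind, in the IAO basis and the charges are IAO charges, at B3LYP-D3(BJ)/def2-SVP. By this measure C5-N3 has covered 47% of the way to its product bond order at the transition state, and C5-O9 has covered 36% of the way to its product bond order. On average the two forming and breaking bonds stand at 41% of their change in bond order. The same analysis yields a synchronicity of 0.87 at the transition state, and along the path the bonds change in one stage. As to the position of the saddle point, the blind forecast that the transition state would be central holds: this is a central transition state.

The energy remains. For what comes next, the level is ωB97M-V/def2-TZVP//B3LYP-D3(BJ)/def2-SVP in the gas phase and the energies are given in electronic energy, unless something else is named; a barrier is counted from the minimum at the reactant end of the path. The step ends with a reaction energy in electronic energy between the minima at the two ends of the path at ωB97M-V/def2-TZVP//B3LYP-D3(BJ)/def2-SVP in the gas phase that comes to -15.8 kcal/mol. The geometry level itself yields a 54.6 kcal/mol barrier in electronic energy above the minimum at the reactant end of the path at B3LYP-D3(BJ)/def2-SVP in the gas phase. A second functional on the same structures leads to a 58.8 kcal/mol barrier in electronic energy above the minimum at the reactant end of the path at M06-2X/def2-TZVP//B3LYP-D3(BJ)/def2-SVP in the gas phase. The climb for the methyl shift comes out as a 56.7 kcal/mol barrier in electronic energy above the minimum at the reactant end of the path at ωB97M-V/def2-TZVP//B3LYP-D3(BJ)/def2-SVP in the gas phase. The blind forecast of 44.0 kcal/mol for the barrier in electronic energy above the minimum at the reactant end of the path at ωB97M-V/def2-TZVP//B3LYP-D3(BJ)/def2-SVP in the gas phase lies 12.7 kcal/mol under the calculated value.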